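An amide nitrogen and an ester oxygen sit on neighbouring carbons in `CC(=O)N(C)[CH2:7][CH2:2][O:5][CH:8]=[O:9]`: C7 bears the nitrogen, which also carries a methyl group and an acetyl group, and C2 bears O5, the alkyl oxygen of a formate ester. The reaction as drawn is `CC(=O)N(C)[CH2:7][CH2:2][O:5][CH:8]=[O:9]>>CC(=O)N(C)[CH:7]=[CH2:2].[O:5]=[CH:8][OH:9]`. The step drawn here, read from left to right, is an ester pyrolysis (syn elimination of an acid from a carboxylic or carbonic ester). In the reactant, C7 and C2 are two methylene carbons joined by a single bond; H7 is one of the two hydrogens on C7, and the two hydrogens on C2 stand beside O5. O5 is singly bonded to C8, the formyl carbon, which bears its own hydrogen and is doubly bonded to the carbonyl oxygen O9. H7 and O9 are unbonded in the reactant, and the chain between them runs through C7, C2, O5 and C8. These atoms, with H7 and O9, are the reacting atoms, and at the saddle point they form a ring of six atoms. Two bonds break, H7-C7 and C2-O5, and one forms, H7-O9. O9 is now the hydroxyl oxygen of formic acid, `[O:5]=[CH:8][OH:9]`, in which C8-O9 drops to a single bond and O5-C8 rises to a double bond, with O5 as the new carbonyl oxygen. In the other product, `[CH2:2]=[CH:7]N(C)C(C)=O`, C7-C2 rises to a double bond, and the amide nitrogen now bears a vinyl group beside its methyl and acetyl groups. Geometries from B3LYP-D3(BJ)/def2-SVP; on them electronic energies in the gas phase, barriers from the reactant at its lowest located minimum. This step's barrier reads 53.0 kcal/mol at B3LYP-D3(BJ)/def2-SVP and 51.4 kcal/mol at B3LYP-D3(BJ)/def2-TZVP, a move by -1.6 kcal/mol. That move has a median of -1.1 kcal/mol in its class (151 steps computed alike) and runs from -1.7 kcal/mol to 0.0 kcal/mol in eight of ten: this step lies inside that span. For a next step of this class computed alike: add the class's median to the barrier at B3LYP-D3(BJ)/def2-SVP and allow for 1.1 kcal/mol: in eight of ten or more of these steps the sum lay that near the barrier at B3LYP-D3(BJ)/def2-TZVP. This step's own sum, 51.9 kcal/mol, misses its barrier at B3LYP-D3(BJ)/def2-TZVP by 0.5 kcal/mol: within the allowance; with nothing added the two barriers lie 1.6 kcal/mol apart; this step is one of the 151 steps counted.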